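`C[C@:3]12[CH:2]=[CH:9][C@H:8]([C:1](=O)[O:6]1)[CH:4]=[C:11]2CO>>C[c:3]1[cH:2][cH:9][cH:8][cH:4][c:11]1CO.O=[C:1]=[O:6]`

`O=[C:1]1[C@H:8]2[CH:9]=[CH:2][C@@:3](C(F)(F)F)([O:6]1)[C:11](CO)=[CH:4]2>>O=[C:1]=[O:6].OC[c:11]1[c:3](C(F)(F)F)[cH:2][cH:9][cH:8][cH:4]1`

One class holds both reactions shown: taken from left to right as drawn, either one is a retro-Diels-Alder loss of carbon dioxide from the bicyclic adduct of a 2-pyrone and an alkyne.

Both the methyl member and the trifluoromethyl member have one bicyclic lactone on the left-hand side and two molecules on the right-hand side: carbon dioxide and a benzene ring with two substituents. On the left-hand side, the bridgeheads C3 and C8 are joined by three two-atom bridges: C2 and C9, C4 and C11, and the lactone unit of C1 and O6, in which C1 bears the carbonyl oxygen. C8-C1 and C3-O6 break. C1 and O6 stand in carbon dioxide on the right-hand side, where O6-C1 rises to a double bond. The six carbons C3, C2, C9, C8, C4 and C11 make up the benzene ring. In that ring, C8-C9, C8-C4, C2-C3 and C3-C11, single bonds on the left-hand side, gain double-bond character, and C9-C2 and C4-C11, double bonds on the left-hand side, become ring bonds of the same kind. No two atoms unbonded on the left-hand side are bonded on the right-hand side. The one group that is changed is the substituent on C3: a methyl group in the methyl member, a trifluoromethyl group in the trifluoromethyl member. On the left-hand side it sits on a bridgehead, directly on C3, an atom of the breaking bond C3-O6. On the right-hand side it sits on C3 of the benzene ring.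

A difference of 1.0 kcal/mol or less is too close to call; above that, the lower reaction energy is the more negative or less positive one; the same structures, optimised at B3LYP-D3(BJ)/def2-SVP, are used for both kinds of energy, and the harmonic frequencies come from that level; for both members the reaction energy is taken between the separate, relaxed molecules of the two sides, right-hand side less left-hand side; neither the level nor the medium changes: each number is a reaction energy at B3LYP-D3(BJ)/def2-SVP in the gas phase; zero-point correction means adding, for each molecule, the energy that its harmonic vibrations keep at absolute zero.

For the reaction energy in electronic energy the calculation returns -45.0 kcal/mol for the methyl member and -49.6 kcal/mol for the trifluoromethyl member; the two differ by 4.6 kcal/mol, with the trifluoromethyl member the lower.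

The methyl member's reaction energy in the zero-point-corrected energy amounts to -47.0 kcal/mol, the trifluoromethyl member's to -51.1 kcal/mol; the difference comes to 4.1 kcal/mol, and the lower value belongs to the trifluoromethyl member.

On paper, the trifluoromethyl member's reaction forwards and the methyl member's backwards add up to an exchange, whose energy is the trifluoromethyl member's reaction energy less the methyl member's.

Between electronic energy and the zero-point-corrected energy the shifts in reaction energy are -2.0 kcal/mol for the methyl member, -1.5 kcal/mol for the trifluoromethyl member: the difference goes from -4.6 kcal/mol to -4.1 kcal/mol, a change of 0.5 kcal/mol.

Within the class (326 counted pairs from 245 reactions), signs aside, the median is 1.8 kcal/mol for a reaction energy's shift and 0.1 kcal/mol for a difference's change, and 0.2 kcal/mol bounds the change in eight pairs out of ten; of 247 pairs with a lower member in electronic energy, that member is still the lower in the zero-point-corrected energy in 240, the other one in none, and the call is too close in 7; that count includes this pair.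

If a further pair from the class is to be judged, the difference in the zero-point-corrected energy can be put equal to the one in electronic energy, a rule that is off by 0.2 kcal/mol or less eight times out of ten; the ranking is kept in 240 of 247 ranked pairs; for a single reaction energy the median shift is 1.8 kcal/mol, two times the difference's 0.1 kcal/mol or more; agreement between the two settings is counted; the accuracy of the harmonic treatment is a separate matter.

In this pair the difference changes by 0.5 kcal/mol, outside the rule's 0.2 kcal/mol; in electronic energy as in the zero-point-corrected energy, the lower reaction energy belongs to the trifluoromethyl member.

How often such an estimate holds was counted on some computed cases of the class; for further cases it may hold less often.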